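Which bonds are new and which are gone in `CC[C:5](C)=[N+:9]=[N-:3].C[C:4]#[C:1]Br>>CC[C@@:5]1(C)[N:9]=[N:3][C:4](C)=[C:1]1Br`, and how does this step stand within its class? On the left, C5 of `CC[C:5](C)=[N+:9]=[N-:3]` bears a methyl and an ethyl group and is double-bonded to N9, while in `C[C:4]#[C:1]Br` C1 bears a bromine atom and C4 bears a methyl group. As drawn, from left to right, this step is a 1,3-dipolar cycloaddition of a diazo compound to an alkyne. The diazo compound is a chain of three atoms, C5, N9 and N3, with a formal positive charge on N9 and a formal negative charge on the terminal N3. The alkyne has its triple bond between C1 and C4. The product `CC[C@@:5]1(C)[N:9]=[N:3][C:4](C)=[C:1]1Br` is one molecule with no formal charges and a five-membered ring, running C5, N9, N3, C4, C1 and back to C5. Two bonds form: C5-C1 joins the diazo carbon to the carbon bearing bromine, and N3-C4 joins the terminal nitrogen to the carbon bearing the methyl group. No pair of atoms bonded on the left is parted on the right. C5-N9 drops to a single bond, and C1-C4 drops to a double bond. C5 now bears four different groups, methyl, ethyl, N9 and C1, and is a stereocentre, drawn with one configuration. By reaction energy is meant the difference between the separate, relaxed molecules of the two sides; only the level of the energy changes: the geometries are those of B3LYP-D3(BJ)/def2-SVP; the energies are electronic, in the gas phase. For this step the calculation gives a reaction energy of -63.3 kcal/mol at B3LYP-D3(BJ)/def2-SVP and of -67.2 kcal/mol at ωB97M-V/def2-TZVP, a shift of -3.9 kcal/mol. Within the class, over 479 counted steps, the median shift is -2.4 kcal/mol and eight of ten fall between -4.2 kcal/mol and -0.6 kcal/mol; this step is among those counted and lies inside that span. As to a further step of the class, its reaction energy at B3LYP-D3(BJ)/def2-SVP less 2.4 kcal/mol stands for the one at ωB97M-V/def2-TZVP, with a margin of 1.8 kcal/mol (how far the span above reaches from its median); what the margin covers is the shift's spread among the counted steps, not the error of either level. This step by the rule: -63.3 kcal/mol less 2.4 kcal/mol comes to -65.7 kcal/mol, where ωB97M-V/def2-TZVP gives -67.2 kcal/mol; the difference, 1.5 kcal/mol, is inside the margin.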